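Here is the problem for today. Take the reaction `C=[CH:7][CH3:5].C/[CH:8]=[CH:3]/O>>C=[C:7]=[CH2:5].C[CH2:8][CH2:3]O`, in which one molecule hands two hydrogen atoms to the other. Barriers are counted from the separate reactants, each as the data set optimised it on its own; unless something else is named they are given in electronic energy, in the gas phase, at B3LYP-D3/TZVP. The energies are the RGD1 data set's own, at B3LYP-D3/TZVP; the set assigned the saddle point to this reaction with a trained classifier and reports no path followed from it at a DFT level; bond orders and charges are ours, at B3LYP-D3(BJ)/def2-SVP on the data set's geometries. How high is the barrier, and which of the two new bonds to hydrogen, C8-H5 or C3-H7, is further along at the transition state?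

Now the solution, and you begin with the structures. The hydrogen source is `C=[CH:7][CH3:5]`: C7 carries H7, and its neighbour C5 carries H5. The other reactant is `C/[CH:8]=[CH:3]/O`, with a double bond between C8 and C3, a methyl group on C8 and the hydroxyl group on C3. Look at the products, `C=[C:7]=[CH2:5]` and `C[CH2:8][CH2:3]O`. What has changed? C7-H7 breaks and C5-H5 breaks. C3-H7 forms and C8-H5 forms. C5-C7 rises to a double bond, and C3-C8 drops to a single bond.

Which atoms take part? Count them with me: C7, H7, C3, C8, H5, C5, and C5 is bonded to C7 again. So the reacting atoms close a ring of six.

What remains open? Whether the two hydrogen atoms stand equally far from their old carbons at the saddle point, and what the whole exchange costs.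

Take the geometry of the ring to begin with. The calculation gives lengths of 1.44 Å for C3-H7 and 1.26 Å for C8-H5 and 1.29 Å for C7-H7 and 1.55 Å for C5-H5 at the transition state.

To compare bonds you need a common scale: the bond orders are of Wiberg's kind, in the IAO basis and the charges are IAO charges, at B3LYP-D3(BJ)/def2-SVP on the data set's geometries. On the two new bonds, the bond order of C3-H7 at the transition state, 0.41, is smaller than that of C8-H5, 0.60. How far has each come? By the calculation, C3-H7 has made 43% of its change in bond order at the transition state, and C8-H5 has made 63% of its change in bond order. That answers the second part of the problem: C8-H5 is further along than C3-H7 at the transition state. And the two breaking bonds? Here C7-H7 has made 44% of its change in bond order at the transition state, and C5-H5 has made 64% of its change in bond order. As a measure over the ring, the calculation gives a synchronicity of 0.87 at the transition state.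

Where does the saddle point stand between the two sides? On that, on average the four forming and breaking bonds stand at 54% of their change in bond order at the transition state, and the transition state is central.

Now the energies. How high is the climb? The calculation gives a barrier of 59.2 kcal/mol in electronic energy at B3LYP-D3/TZVP in the gas phase (above the separate reactants, each as the data set optimised it on its own). What does the product side look like against the reactant side? The calculation gives a reaction energy of 13.0 kcal/mol in electronic energy at B3LYP-D3/TZVP in the gas phase (between the molecules of the two sides, each as the data set optimised it on its own). And the way back? For that the calculation gives a reverse barrier of 46.2 kcal/mol in electronic energy at B3LYP-D3/TZVP in the gas phase (above the separate products, each as the data set optimised it on its own).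

Answer: a barrier of 59.2 kcal/mol in electronic energy at B3LYP-D3/TZVP in the gas phase (above the separate reactants, each as the data set optimised it on its own); C8-H5 further along than C3-H7 at the transition state.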